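`O=c1o[cH:5][cH:7][cH:2][cH:9]1.CCS[CH:4]=[CH2:1]>>CCS[C@@H:4]1[C@H:9]2C(=O)O[C@H:5]([CH:7]=[CH:2]2)[CH2:1]1`

`O=c1o[cH:5][cH:7][cH:2][cH:9]1.C1CC1[CH:4]=[CH2:1]>>O=C1O[C@@H:5]2[CH:7]=[CH:2][C@H:9]1[C@@H:4](C1CC1)[CH2:1]2`

Read from left to right, both reactions drawn here are of one class: each is a Diels-Alder reaction of a 2-pyrone with an alkene.

Same pyrone in the ethylthio member and the cyclopropyl member: a six-membered ring of one oxygen and five carbons, with the carbonyl carbon between the ring oxygen and C9. From there the ring runs through C9, C2, C7 and C5, and C5 closes back onto the ring oxygen. The diene is C9, C2, C7, C5, with its double bonds at C9-C2 and C7-C5. The alkene skeleton is shared too: C1 is the methylene end, C4 the other alkene carbon. In both reactions two bonds form, C9-C4 and C5-C1, and none breaks as drawn. C9-C2, C7-C5 and C4-C1 each drop to a single bond, and C2-C7 rises to a double bond. The one change is the group on C4: in the ethylthio member, an ethyl chain joined through sulfur; in the cyclopropyl member, a three-membered carbon ring joined through one of its carbons. C4 gains a bond, and the group sits directly on it. Each product is a bridged bicyclic lactone: a new six-membered carbocycle with C2-C7 as its one double bond, spanned from C9 to C5 by the ester link. The group stays on C4, next to C9 and C1.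

For either member a barrier is the height above the separated molecules; two barriers that lie 1.0 kcal/mol or less apart count as too close to call; one set of geometries, from B3LYP-D3(BJ)/def2-SVP, serves both kinds of energy, and the harmonic frequencies come from there too; all barriers here come from one level, B3LYP-D3(BJ)/def2-SVP, in the gas phase; for the free energies every molecule counts as an ideal gas at 1 atm and 298.15 K; two freely moving molecules have become one body at the saddle point, which trades translation and rotation for vibration, and the free energy counts this trade where the electronic energy does not.

In electronic energy the barrier is 13.2 kcal/mol for the ethylthio member and 16.4 kcal/mol for the cyclopropyl member: the two lie 3.2 kcal/mol apart, and the ethylthio member has the lower barrier.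

The ethylthio member comes to a barrier of 27.5 kcal/mol in free energy, the cyclopropyl member to one of 31.0 kcal/mol; between the two lies a gap of 3.5 kcal/mol, the ethylthio member being the lower.

Going from electronic energy to free energy, the barrier of the ethylthio member moves by +14.3 kcal/mol, that of the cyclopropyl member by +14.6 kcal/mol; the gap, the cyclopropyl member's barrier less the ethylthio member's, goes from +3.2 kcal/mol to +3.5 kcal/mol: a move of 0.3 kcal/mol.

Across 178 counted pairs of 125 reactions in this class, a barrier's move has a median size of 15.0 kcal/mol, a gap's move one of 0.4 kcal/mol, and eight of ten gaps move by no more than 0.7 kcal/mol; where the gap is called in electronic energy, in 128 pairs, the order holds in free energy in 116, turns in 1 and is too close to call in 11; this pair is one of those counted.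

For a further pair of this class, carry the gap over from electronic energy to free energy unchanged and allow 0.7 kcal/mol, which covers eight cases of ten; the barriers themselves move at least twice as far: 15.0 kcal/mol in the median against 0.4 kcal/mol; what is counted is how the change of the kind of energy carries through a pair, not the error of the harmonic treatment.

For this pair the gap's move is 0.3 kcal/mol: within the 0.7 kcal/mol of eight in ten; and the order stands: the lower barrier is the ethylthio member's in electronic energy and in free energy.

How often such an estimate holds was counted on some computed cases of the class; for further cases it may hold less often.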